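`[H]/[N:9]=[N:6]\C.C[CH:3]([NH2:2])[NH2:5]`

Let us write down what has to happen, bond by bond. N9-H5 forms and N6-N2 forms. H5-N5 breaks and N2-C3 breaks. We start from `[H]/[N:9]=[N:6]\C` and `C[CH:3]([NH2:2])[NH2:5]`, and we end with `[H]/[N:5]=[CH:3]\C` and `C[N:6]([NH2:9])[NH2:2]`.

We read the drawing slowly. C3 carries two nitrogen atoms, N2 and N5. The amino group N2 leaves C3 and goes over to N6, the nitrogen that holds the methyl group. H5 leaves N5 and goes over to N9, the other end of the nitrogen-nitrogen double bond. C3-N5 rises to a double bond, and N6-N9 drops to a single bond. So one molecule hands over an amino group and a hydrogen atom, and the other takes up both across its double bond.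

We trace the reacting atoms with the marker: N9, H5, N5, C3, N2, N6, and back to N9. At the saddle point these atoms form a ring of six.

Now we need energies, and with them a convention: the level is B3LYP-D3(BJ)/def2-SVP in the gas phase and the energies are given in electronic energy, unless something else is named; a barrier is counted from the separated molecules. The saddle point and the minima on both sides were optimised at this level, and every other level is a single point on those structures.

What stays open? How high is the climb from the two separated molecules? How many kilocalories does that number move when we keep the structures and change only the level? Which way does it move?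

We take the shifts one level after another. With the basis set kept, in electronic energy in the gas phase, the change from B3LYP-D3(BJ)/def2-SVP to B3LYP/def2-SVP//B3LYP-D3(BJ)/def2-SVP raises the barrier, counted from the separated molecules, by 5.0 kcal/mol. For the next level on the board, in electronic energy in the gas phase, the change from B3LYP-D3(BJ)/def2-SVP to M06-2X/def2-TZVP//B3LYP-D3(BJ)/def2-SVP raises the barrier, counted from the separated molecules, by 10.1 kcal/mol.

Then the barriers themselves, in the same order of levels. At the geometry's own level the calculation gives a barrier of 46.2 kcal/mol in electronic energy above the separated molecules at B3LYP-D3(BJ)/def2-SVP in the gas phase. Next the calculation gives a barrier of 51.1 kcal/mol in electronic energy above the separated molecules at B3LYP/def2-SVP//B3LYP-D3(BJ)/def2-SVP in the gas phase. Beside these two we write a barrier of 56.3 kcal/mol in electronic energy above the separated molecules at M06-2X/def2-TZVP//B3LYP-D3(BJ)/def2-SVP in the gas phase.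

The reaction energies get a corner of the board to themselves. For the geometry's own level the calculation gives a reaction energy of 14.9 kcal/mol in electronic energy between the separate, relaxed molecules of the two sides at B3LYP-D3(BJ)/def2-SVP in the gas phase. Then comes a reaction energy of 14.7 kcal/mol in electronic energy between the separate, relaxed molecules of the two sides at B3LYP/def2-SVP//B3LYP-D3(BJ)/def2-SVP in the gas phase. The remaining entry is a reaction energy of 16.2 kcal/mol in electronic energy between the separate, relaxed molecules of the two sides at M06-2X/def2-TZVP//B3LYP-D3(BJ)/def2-SVP in the gas phase.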